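`C[C:10]1=[CH:7][CH2:1][C:3](c2ccco2)=[CH:5][CH2:6]1`

The ring of the reactant has six carbon atoms. A methyl group stands on C10 and a furyl group on C3, so each substituent sits on a carbon of a ring double bond, C7-C10 and C3-C5 in the drawing. C1 lies between C3 and C7, and C6 lies between C5 and C10. H1 on C1 and H6 on C6 are the hydrogens that leave, and neither substituent stands on these two carbons. The step as drawn is `C[C:10]1=[CH:7][CH2:1][C:3](c2ccco2)=[CH:5][CH2:6]1>>C[c:10]1[cH:7][cH:1][c:3](-c2ccco2)[cH:5][cH:6]1.[H][H]`. As drawn, from left to right, this step is a loss of dihydrogen from a cyclohexa-1,4-diene to an arene. H1-H6 forms while H1-C1 and C6-H6 break, and C1-C7, C1-C3, C10-C6 and C6-C5 gain double-bond character in the ring of the product.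

From the structures one would expect the two hydrogens to leave at once in a cyclic shift of six electrons, with no intermediate on the way. The forecaster reasoned that two carbon-hydrogen bonds must be largely broken at once, and mistook them for strong ones, though both are doubly allylic and so weaker than most carbon-hydrogen bonds. It reasoned that the partial new bond and the emerging delocalization would repay only part of that cost. The furyl group should lower the barrier slightly through conjugation, and the methyl group should do little. The forecaster argued that the bonds lost would nearly cancel against the new bond and the stabilization of the ring. Both substituents should conjugate somewhat better with the finished ring, and that should tip the step a little downhill.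

How high is the saddle point? In what follows, energies are given in electronic energy at ωB97M-V/def2-TZVP//B3LYP-D3(BJ)/def2-SVP in the gas phase and a barrier is counted from the reactant at its lowest located minimum, unless something else is named. The calculation places the saddle point at a barrier of 51.9 kcal/mol above the reactant at its lowest located minimum, in electronic energy at ωB97M-V/def2-TZVP//B3LYP-D3(BJ)/def2-SVP in the gas phase. The blind forecast of 44.0 kcal/mol for the barrier in electronic energy above the reactant at its lowest located minimum at ωB97M-V/def2-TZVP//B3LYP-D3(BJ)/def2-SVP in the gas phase came out 7.9 kcal/mol too low.

The zero of the count can be placed elsewhere. The same saddle point then shows a barrier of 50.4 kcal/mol above the minimum at the reactant end of the path, in electronic energy at ωB97M-V/def2-TZVP//B3LYP-D3(BJ)/def2-SVP in the gas phase.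

The level of theory is the next thing to vary. Keeping the structures of the saddle point and of the minima on both sides as B3LYP-D3(BJ)/def2-SVP gave them, the barrier in electronic energy above the reactant at its lowest located minimum in the gas phase is 48.1 kcal/mol at B3LYP-D3(BJ)/def2-SVP, 52.9 kcal/mol at M06-2X/def2-TZVP, 48.2 kcal/mol at PBE0-D3(BJ)/def2-TZVP and 51.9 kcal/mol at ωB97M-V/def2-TZVP. Taking the shifts one at a time, going from B3LYP-D3(BJ)/def2-SVP to M06-2X/def2-TZVP//B3LYP-D3(BJ)/def2-SVP, in electronic energy in the gas phase, raises the barrier, counted from the reactant at its lowest located minimum, by 4.8 kcal/mol. Going from B3LYP-D3(BJ)/def2-SVP to PBE0-D3(BJ)/def2-TZVP//B3LYP-D3(BJ)/def2-SVP, in electronic energy in the gas phase, moves the barrier, counted from the reactant at its lowest located minimum, by 0.1 kcal/mol: the two values count as about the same.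

The step leads to a reaction energy that comes to 0.9 kcal/mol between the minima at the two ends of the path, in electronic energy at ωB97M-V/def2-TZVP//B3LYP-D3(BJ)/def2-SVP in the gas phase. A second value is a reaction energy that comes to -1.8 kcal/mol between the minima at the two ends of the path, in electronic energy at B3LYP-D3(BJ)/def2-SVP in the gas phase. A third is a reaction energy that comes to 3.8 kcal/mol between the separate, relaxed molecules of the two sides, in electronic energy at ωB97M-V/def2-TZVP//B3LYP-D3(BJ)/def2-SVP in the gas phase. The blind forecast of -3.0 kcal/mol for the reaction energy in electronic energy between the separate, relaxed molecules of the two sides at ωB97M-V/def2-TZVP//B3LYP-D3(BJ)/def2-SVP in the gas phase came out 6.8 kcal/mol too low.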